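Start with `COCc1cccc([C:3]#[N+:1][S-:2])c1`. C3 carries a benzene ring with a methoxymethyl group in the meta position, and it is triply bonded to N1, which has the positive formal charge. The terminal S2 has the negative one. In the partner, `C[CH:8]=[CH2:9]`, C8 bears a methyl group and C9 is a methylene end.

The step as drawn is `COCc1cccc([C:3]#[N+:1][S-:2])c1.C[CH:8]=[CH2:9]>>COCc1cccc([C:3]2=[N:1][S:2][C@H:8](C)[CH2:9]2)c1`.

The step drawn here, read from left to right, is a 1,3-dipolar cycloaddition of a nitrile sulfide to an alkene.

Which bonds change? C3-C9 forms and S2-C8 forms, C3-N1 drops to a double bond, and C9-C8 drops to a single bond. The product `COCc1cccc(C2=NS[C@H](C)C2)c1` holds a five-membered ring.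

How high is the barrier on the way there, and which of the numbers quoted for one saddle point deserves that name? The answer starts with a convention: unless something else is named, an energy here is an electronic energy at ωB97M-V/def2-TZVP on geometries from B3LYP-D3(BJ)/def2-SVP in the gas phase, and a barrier is counted from the separated molecules. On that footing the calculation arrives at a barrier in electronic energy above the separated molecules at ωB97M-V/def2-TZVP//B3LYP-D3(BJ)/def2-SVP in the gas phase that comes to 9.6 kcal/mol.

What does each further kind of energy make of this saddle point? Zero-point energy is the vibrational energy that a molecule keeps even in its lowest vibrational state. With that term included, the step has a barrier in electronic energy with zero-point energy above the separated molecules at ωB97M-V/def2-TZVP//B3LYP-D3(BJ)/def2-SVP in the gas phase that comes to 10.6 kcal/mol. Enthalpy comes next, with a barrier in enthalpy above the separated molecules at ωB97M-V/def2-TZVP//B3LYP-D3(BJ)/def2-SVP in the gas phase that comes to 10.2 kcal/mol. Free energy follows, with a barrier in free energy (harmonic, 1 atm) above the separated molecules at ωB97M-V/def2-TZVP//B3LYP-D3(BJ)/def2-SVP in the gas phase that comes to 22.6 kcal/mol. The treatment of the low modes then gives a barrier in free energy (low modes after Grimme, 1 atm) above the separated molecules at ωB97M-V/def2-TZVP//B3LYP-D3(BJ)/def2-SVP in the gas phase that comes to 23.3 kcal/mol.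

What does the standard state do? The harmonic treatment now has a barrier in free energy (harmonic, 1 M) above the separated molecules at ωB97M-V/def2-TZVP//B3LYP-D3(BJ)/def2-SVP in the gas phase that comes to 20.8 kcal/mol. The low-mode treatment has a barrier in free energy (low modes after Grimme, 1 M) above the separated molecules at ωB97M-V/def2-TZVP//B3LYP-D3(BJ)/def2-SVP in the gas phase that comes to 21.4 kcal/mol.

From where is the count made? So far the zero has been the two separated molecules. The other zero is the complex that they form, and there the calculation has a barrier in electronic energy above the complex of the two partners at ωB97M-V/def2-TZVP//B3LYP-D3(BJ)/def2-SVP in the gas phase that comes to 14.5 kcal/mol. The same complex, in free energy, gives a barrier in free energy (low modes after Grimme, 1 atm) above the complex of the two partners at ωB97M-V/def2-TZVP//B3LYP-D3(BJ)/def2-SVP in the gas phase that comes to 16.5 kcal/mol.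

Where does the step lead?

The path ends with a -47.7 kcal/mol reaction energy in electronic energy between the minima at the two ends of the path at ωB97M-V/def2-TZVP//B3LYP-D3(BJ)/def2-SVP in the gas phase.

The step also carries a -38.7 kcal/mol reaction energy in electronic energy between the minima at the two ends of the path at B3LYP-D3(BJ)/def2-SVP in the gas phase.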